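The forecaster thought first that both molecules in `C[C:5](C)=[N+:2]=[N-:3].COC(=O)O[CH:9]=[C:6](C)C>>COC(=O)O[CH:9]1[C:5](C)(C)[N:2]=[N:3][C:6]1(C)C` would be givers of electrons, with neither one a natural taker. As drawn, from left to right, this step is a 1,3-dipolar cycloaddition of a diazo compound to an alkene. Partner A is `C[C:5](C)=[N+:2]=[N-:3]`, which bears N2, N3 and C5, and partner B is `COC(=O)O[CH:9]=[C:6](C)C`, which bears C6 and C9.

Reading the drawing atom by atom, C5 is the carbon of the diazo group and carries two methyl groups. N2 sits between C5 and N3, and N3 is the terminal nitrogen. C9 carries the carbonate oxygen and one hydrogen, while C6 carries two methyl groups. C5-C9 and N3-C6 are the two new bonds. C5-N2 drops to a single bond, C9-C6 drops to a single bond, and the atoms C5, N2, N3, C6 and C9 close a five-membered ring.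

The forecaster reasoned that C5 would be rich in electrons, with its two methyl groups adding to that. It reasoned that the carbonate oxygen on C9 would push electrons through the double bond toward C6. The forecaster concluded that the frontier orbitals of the two partners would match poorly. The methyl groups and the cost of bringing two molecules together should add to the barrier as well. The forecaster argued that partner B would be the better donor, and that its electrons would flow into N3. It reasoned that C6 would be the end of the double bond that reaches N3, so that N3-C6 should be somewhat shorter than C5-C9 at the saddle point. The methyl groups on C6 should keep that difference small. Both forming bonds should still be long there, and the forecaster judged that the transition state would be central.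

Now to the calculation. The path has a single stage. The optimised saddle point has a C5-C9 distance of 2.28 Å at the transition state. The forecast of 2.30 Å for C5-C9 turned out 0.02 Å too long, which counts as a hit. The other new bond shows an N3-C6 distance of 2.24 Å. The forecast of 2.25 Å for N3-C6 turned out 0.01 Å too long, which counts as a hit. For scale, the product carries a C5-C9 distance of 1.55 Å at the product end of the path and an N3-C6 distance of 1.50 Å.

How far have the bonds come at the saddle point? By bond order is meant the Wiberg bond order in the IAO basis, by charge the IAO charge, at B3LYP-D3(BJ)/def2-SVP. The new bonds show a C5-C9 bond order of 0.32 at the transition state and an N3-C6 bond order of 0.29. Within the partners, the calculation has a C5-N2 bond order of 1.25 and a C9-C6 bond order of 1.50. C5-C9 has made 34% of its change in bond order, and N3-C6 has made 30% of its change in bond order. On average the two forming bonds stand at 32% of their change in bond order. The blind forecast that the transition state would be central does not hold: the transition state is early.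

Charge comes next, counted for each molecule as a whole: partner A has given up 0.09 e of charge at the transition state, and partner B has taken up 0.09 e of charge at the transition state. The blind forecast that electrons would flow from partner B into partner A does not hold: the net flow runs the other way.

That leaves the energies. The level is ωB97M-V/def2-TZVP//B3LYP-D3(BJ)/def2-SVP in the gas phase, the energies are given in free energy (harmonic, 1 M) and a barrier is counted from the separated molecules, unless something else is named. Closing the ring comes to a reaction energy of -26.3 kcal/mol in free energy (harmonic, 1 M) between the separate, relaxed molecules of the two sides at ωB97M-V/def2-TZVP//B3LYP-D3(BJ)/def2-SVP in the gas phase. The orbitals of the separate molecules are worth a look too. The gap from the HOMO of partner A to the LUMO of partner B at B3LYP-D3(BJ)/def2-SVP, 5.6 eV, is larger than the gap from the HOMO of partner B to the LUMO of partner A at B3LYP-D3(BJ)/def2-SVP, 5.3 eV.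

Bending the two molecules into shape has its price. The electronic distortion energy of partner B at B3LYP-D3(BJ)/def2-SVP in the gas phase, 10.0 kcal/mol, is smaller than that of partner A, 19.4 kcal/mol. Against that cost stands an electronic interaction energy of -20.0 kcal/mol between the two distorted partners at the transition state at B3LYP-D3(BJ)/def2-SVP in the gas phase. The 19.4 kcal/mol of electronic energy to distort partner A, the 10.0 kcal/mol of electronic energy to distort partner B and the electronic interaction energy of -20.0 kcal/mol between them add up to the barrier of 9.4 kcal/mol in electronic energy above the separated molecules at B3LYP-D3(BJ)/def2-SVP in the gas phase.

The figure a synthetic chemist reads first is a barrier that comes to 26.1 kcal/mol in free energy (harmonic, 1 M) above the separated molecules at ωB97M-V/def2-TZVP//B3LYP-D3(BJ)/def2-SVP in the gas phase. The blind forecast of 33.0 kcal/mol for the barrier in free energy (harmonic, 1 M) above the separated molecules at ωB97M-V/def2-TZVP//B3LYP-D3(BJ)/def2-SVP in the gas phase turned out 6.9 kcal/mol too high.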